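`Clc1ccc(C(c2ccc(Cl)cc2)[S@H+:8][SiH2-:3])cc1>>Clc1ccc(C(c2ccc(Cl)cc2)[S:8][SiH3:3])cc1`

`CCC(CC)[S@@H+:8][SiH2-:3]>>CCC(CC)[S:8][SiH3:3]`

One class holds both reactions shown: taken from left to right as drawn, either one is a shift of a hydrogen from sulfur to silicon in the Lewis adduct of a silylene with a single thiol molecule, the second half of the insertion into the S-H bond, computed in the gas phase.

What stays the same in both reactions is the set of atoms that react: S8, Si3 and H8. In each left-hand side, S8 carries three bonds, to Si3, to H8 and to a carbon atom, and it bears a formal positive charge. Si3 bears a formal negative charge and holds two hydrogens besides its bond to S8. In each right-hand side both formal charges are gone: S8 holds two bonds, to Si3 and to that carbon atom, and Si3 holds three hydrogens, the former H8 among them. The new bond on the right-hand side is Si3-H8. The bond that is lost is S8-H8.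

The one group that changes from member to member hangs on the carbon atom bonded to S8, which also holds one hydrogen. In the 4-chlorophenyl member that carbon carries two 4-chlorophenyl groups, each ring joined through the ring carbon opposite its chlorine. In the ethyl member it carries two ethyl groups. On both sides of each reaction that carbon stands next to S8, and the changed groups stand on it, one atom further off from S8.

Lower means more negative or less positive, and a lower member is named only where the two differ by more than 1.0 kcal/mol; the four reaction energies are electronic energies, computed for the gas phase; at neither level is a structure relaxed again: reactants and products stand as optimised at B3LYP-D3(BJ)/def2-SVP; a reaction energy is, for both members, the difference between the reactant and the product, each at its lowest located minimum, left-hand side subtracted from right-hand side.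

The 4-chlorophenyl member has a reaction energy of -45.0 kcal/mol at B3LYP-D3(BJ)/def2-SVP, the ethyl member one of -42.8 kcal/mol; the difference comes to 2.2 kcal/mol, and the lower value belongs to the 4-chlorophenyl member.

At ωB97M-V/def2-TZVP the 4-chlorophenyl member shows a reaction energy of -46.8 kcal/mol, the ethyl member one of -43.5 kcal/mol; the two differ by 3.3 kcal/mol, with the 4-chlorophenyl member the lower.

Run the ethyl member's reaction forwards and the 4-chlorophenyl member's backwards, on paper: the energy of that exchange is the ethyl member's reaction energy less the 4-chlorophenyl member's.

Between B3LYP-D3(BJ)/def2-SVP and ωB97M-V/def2-TZVP the shifts in reaction energy are -1.8 kcal/mol for the 4-chlorophenyl member, -0.7 kcal/mol for the ethyl member; that takes the difference from +2.2 kcal/mol to +3.3 kcal/mol: a change of 1.1 kcal/mol.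

From 117 reactions of this class 123 pairs were formed and counted: signs aside, the median is 1.4 kcal/mol for a reaction energy's shift and 0.4 kcal/mol for a difference's change, and 0.7 kcal/mol bounds the change in eight pairs out of ten; ranking is possible at B3LYP-D3(BJ)/def2-SVP for 60 pairs: at ωB97M-V/def2-TZVP the ranking comes out the same in 49, opposite in none, too close to call in 11; this pair is one of the pairs counted for the class.

For one more pair from the class, take the difference as it stands at B3LYP-D3(BJ)/def2-SVP and use that value at ωB97M-V/def2-TZVP: eight pairs out of ten stay within 0.7 kcal/mol; the ranking is kept in 49 of 60 ranked pairs; one reaction energy alone shifts by 1.4 kcal/mol in the median, at least double the 0.4 kcal/mol of a difference; whether either level is right in itself, these counts do not say.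

The rule, applied to this pair, misses by 1.1 kcal/mol, outside the 0.7 kcal/mol allowed; the ranking is the same both times: the 4-chlorophenyl member lies lower at B3LYP-D3(BJ)/def2-SVP and at ωB97M-V/def2-TZVP.

How often such an estimate holds was counted on some computed cases of the class; for further cases it may hold less often.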